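How far have the two ring bonds stretched at the top of the climb when this ring gives up sulfur dioxide, and how high is that climb?

Good question, so let us begin where the forecaster began, with its first thought on seeing this drawing: `CC(=O)[C:1]1=[CH:5][CH2:4][O:6][S@:3](=O)[CH2:8]1>>CC(=O)[C:1]([CH:5]=[CH2:4])=[CH2:8].O=[S:3]=[O:6]`. The forecaster thought that a single event would open the ring, with C4-O6 and C8-S3 cleaving together as the electrons reorganized.

As drawn, from left to right, this step is a retro-hetero-Diels-Alder loss of sulfur dioxide from a sultine to a diene.

Let us read the drawing atom by atom, patiently. The six-membered ring runs C1, C5, C4, O6, S3, C8 and back to C1. C1 carries the acetyl group and is double-bonded to C5. S3 carries a second oxygen outside the ring, besides O6. Going from left to right, C8-S3 and C4-O6 break. C1-C5 drops to a single bond, while C8-C1 and C5-C4 each rise to a double bond, and O6-S3 rises to a double bond as well. C1, C5, C4 and C8 end up in the diene, which keeps the acetyl group, and S3 and O6 end up in sulfur dioxide.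

Now for the lengths. The forecaster pictured C4-O6 as a short and polar bond that would take up a strong share of the stretching. The forecaster reasoned that C8-S3 would start long and soft, and that it would stretch proportionally less but would still end at the larger distance.

Then there is the look of the transition state. The forecaster reasoned that the enthalpy of the reaction would lie close to balance, so the transition state should be neither clearly early nor late. The forecaster thought that the weak carbon-oxygen bond would give the reaction an easy handle, and it judged that the barrier would stay thermally accessible.

Now we take up the calculation, one item at a time, beginning with the carbon-sulfur bond. The optimised structures show C8-S3 measuring 1.84 Å at the reactant end of the path, then C8-S3 measuring 2.29 Å at the transition state. The forecast of 2.45 Å for C8-S3 was 0.16 Å too long.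

Turn to the carbon-oxygen bond. The calculation has C4-O6 measuring 1.42 Å at the reactant end of the path, then C4-O6 measuring 1.99 Å at the transition state. The forecast of 2.08 Å for C4-O6 was 0.09 Å too long, which counts as a hit.

To say how far each bond has come we need a yardstick: by bond order is meant the Wiberg bond order in the IAO basis, by charge the IAO charge, at B3LYP-D3(BJ)/def2-SVP. C8-S3 has made 55% of its change in bond order at the transition state, and C4-O6 has made 60% of its change in bond order. On average the two breaking bonds stand at 58% of their change in bond order. The bond order of C8-S3 at the transition state, 0.39, and that of C4-O6, 0.39, are about the same. Among the carbon bonds of the ring the saddle point shows C8-C1 with a bond order of 1.36 at the transition state, C5-C4 with a bond order of 1.44 and C1-C5 with a bond order of 1.39. Within the departing fragment the calculation has O6-S3 with a bond order of 1.12. The saddle point carries a synchronicity of 0.96 at the transition state. The path has a single stage. The blind forecast that the transition state would be central holds: the saddle point is central.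

That leaves the height of the climb you asked about. What follows is enthalpy at ωB97M-V/def2-TZVP on geometries from B3LYP-D3(BJ)/def2-SVP in the gas phase wherever nothing else is named, with each barrier counted from the reactant at its lowest located minimum. The calculation gives a 26.2 kcal/mol barrier in enthalpy above the reactant at its lowest located minimum at ωB97M-V/def2-TZVP//B3LYP-D3(BJ)/def2-SVP in the gas phase. The blind forecast of 27.0 kcal/mol for the barrier in enthalpy above the reactant at its lowest located minimum at ωB97M-V/def2-TZVP//B3LYP-D3(BJ)/def2-SVP in the gas phase was 0.8 kcal/mol too high, which counts as a hit.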